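On seeing `[H]/N=[CH:4]/[NH:9][C:3](=O)[CH3:1]`, the forecaster thought of a fragmentation into three pieces, with the reacting atoms closed up into a ring. The drawn structures say what must change. The reactant is an acetamide whose nitrogen N9 carries a formimidoyl carbon, C4. The products are `[CH2:1]=[C:3]=O`, `N=[C:4]=[NH:9]` and `[H][H]`. Between reactant and products C1-H1 breaks, C4-H4 breaks and N9-C3 breaks, while H4-H1 forms. The reacting atoms make a ring of six atoms at the saddle point.

The forecaster reasoned that H4 would come off C4 with hydride character. It reasoned that H1 would come off C1 with proton character, since the neighbouring carbonyl group should acidify it. Pushing dihydrogen out of two bonds between carbon and hydrogen was expected to be hard in itself, because the two hydrogens would have to come close while both carbons rehybridise. The forecaster thought that the match of a hydridic with a protic hydrogen should help somewhat, and that the ring arrangement should help as well. Even so, it expected a barrier of the size such eliminations would ask for.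

On the look of the transition state, the forecaster argued that a step costing so much energy should have a saddle point that resembles the products. C4-H4 was expected to be stretched substantially from its normal value. The amide bond N9-C3 should be clearly elongated too, the forecaster judged. It thought that the nitrogen lone pair and an enolate-like character at C1-C3 might keep some bonding there, but it concluded that the heavy-atom bond would nonetheless be stretched to a distance usual for such cleavages.

The RGD1 data set gives the saddle point and the energies: electronic energies at B3LYP-D3/TZVP in the gas phase, each side as the set optimised it, each molecule on its own. Ours, on the set's geometries, are the bond orders (Wiberg, IAO basis) and the IAO charges, at B3LYP-D3(BJ)/def2-SVP. The set assigned the saddle point to this reaction with a trained classifier, and it reports no path followed from it at a DFT level.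

The two bonds to hydrogen come up for inspection to begin with. The optimised saddle point has C4-H4 at 1.84 Å at the transition state and C1-H1 at 1.80 Å. For the bond at the formimidoyl carbon, the forecast of 1.55 Å for C4-H4 is 0.29 Å shorter than the calculated value. Between the two hydrogens the geometry shows H4-H1 at 0.84 Å, with an H4-H1 bond order of 0.70.

Next the amide bond. The calculation finds N9-C3 at 1.59 Å, along with an N9-C3 bond order of 0.75. On this distance: the forecast of 2.00 Å for N9-C3 is 0.41 Å longer than the calculated value. Set against the bonds to hydrogen, the bond order of N9-C3 at the transition state, 0.75, is larger than that of C4-H4, 0.17, and the bond order of N9-C3 at the transition state, 0.75, is larger than that of C1-H1, 0.20. The two neighbouring bonds in the ring show a C1-C3 bond order of 1.38 at the transition state and an N9-C4 bond order of 1.49.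

How far has each bond come? For the bonds to carbon, C4-H4 stands at 81% of its change in bond order, and C1-H1 stands at 78% of its change in bond order. For the other two, H4-H1 stands at 70% of its change in bond order, and N9-C3 stands at 34% of its change in bond order. On average the four forming and breaking bonds stand at 66% of their change in bond order. As to where the saddle point lies, the blind forecast that the transition state would be late holds: the transition state is late.

Now the energies. The products come out with a reaction energy of 61.0 kcal/mol. The way back has a reverse barrier of 36.1 kcal/mol above the separate products. In the forward direction the result is a 97.2 kcal/mol barrier above the reactant. The blind forecast of 92.0 kcal/mol for the barrier lies 5.2 kcal/mol under the calculated value.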